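I start with the ring in `COC(=O)c1ccc([C@H:9]2[CH:1]=[CH:3][CH2:4][C:8](=O)[O:5]2)cc1`. The ring is six-membered. C9 carries a hydrogen and a benzene ring, and that benzene ring bears a methyl ester group at the opposite position. C9 is also bonded to the ring oxygen O5 and to C1. C1 and C3 share the ring double bond. C4 is a methylene group between C3 and C8. C8 carries the carbonyl oxygen and is bonded to O5.

Now the step as drawn: `COC(=O)c1ccc([C@H:9]2[CH:1]=[CH:3][CH2:4][C:8](=O)[O:5]2)cc1>>COC(=O)c1ccc(/[CH:9]=[CH:1]\[CH:3]=[CH2:4])cc1.O=[C:8]=[O:5]`. I read the changes off that. C4-C8 breaks. C9-O5 breaks. C3-C1 drops to a single bond. C4-C3 rises to a double bond, and so does C1-C9. O5-C8 rises to a double bond too. C8 leaves with both its oxygens, and the four carbons stay on the benzene ring as a chain. As drawn, from left to right, this step is a retro-hetero-Diels-Alder loss of carbon dioxide from a 3,6-dihydro-2-pyranone to a diene.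

How high is the saddle point above the reactant? Is that height one number or several? What happens to it when the kind of energy changes? What happens when the method changes on the same geometries?

I need a convention before any energy. Barriers are counted from the reactant at its lowest located minimum; unless something else is named they are given in electronic energy, in the gas phase, at ωB97M-V/def2-TZVP//B3LYP-D3(BJ)/def2-SVP. In the calculation, the saddle point of this step has a barrier in electronic energy above the reactant at its lowest located minimum at ωB97M-V/def2-TZVP//B3LYP-D3(BJ)/def2-SVP in the gas phase that comes to 45.5 kcal/mol.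

I go through the kinds of energy in turn. With zero-point energy I write down a barrier in electronic energy with zero-point energy above the reactant at its lowest located minimum at ωB97M-V/def2-TZVP//B3LYP-D3(BJ)/def2-SVP in the gas phase that comes to 43.0 kcal/mol. Enthalpy comes next, with a barrier in enthalpy above the reactant at its lowest located minimum at ωB97M-V/def2-TZVP//B3LYP-D3(BJ)/def2-SVP in the gas phase that comes to 43.2 kcal/mol. Free energy gives a barrier in free energy (harmonic, 1 atm) above the reactant at its lowest located minimum at ωB97M-V/def2-TZVP//B3LYP-D3(BJ)/def2-SVP in the gas phase that comes to 43.8 kcal/mol. I treat the low modes separately and have a barrier in free energy (low modes after Grimme, 1 atm) above the reactant at its lowest located minimum at ωB97M-V/def2-TZVP//B3LYP-D3(BJ)/def2-SVP in the gas phase that comes to 43.1 kcal/mol.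

The standard state remains. For dissolved species, the standard state of a free energy is the reference concentration at which each species is taken to stand. I switch to that reference and note a barrier in free energy (harmonic, 1 M) above the reactant at its lowest located minimum at ωB97M-V/def2-TZVP//B3LYP-D3(BJ)/def2-SVP in the gas phase that comes to 43.8 kcal/mol. With the low modes treated separately I note a barrier in free energy (low modes after Grimme, 1 M) above the reactant at its lowest located minimum at ωB97M-V/def2-TZVP//B3LYP-D3(BJ)/def2-SVP in the gas phase that comes to 43.1 kcal/mol.

That finishes the kinds of energy. Now I hold the geometries fixed and swap the method. Keeping the structures of the saddle point and of the minima on both sides as B3LYP-D3(BJ)/def2-SVP gave them, the barrier in electronic energy above the reactant at its lowest located minimum in the gas phase is 37.5 kcal/mol at B3LYP-D3(BJ)/def2-SVP, 47.7 kcal/mol at M06-2X/6-31G(d), 46.5 kcal/mol at ωB97X-D/def2-SVP, 43.5 kcal/mol at ωB97X-D/def2-TZVP and 45.5 kcal/mol at ωB97M-V/def2-TZVP.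

I measure each one against the level that made the geometries. Going from B3LYP-D3(BJ)/def2-SVP to M06-2X/6-31G(d)//B3LYP-D3(BJ)/def2-SVP, in electronic energy in the gas phase, raises the barrier, counted from the reactant at its lowest located minimum, by 10.2 kcal/mol. I take the next method. Going from B3LYP-D3(BJ)/def2-SVP to ωB97X-D/def2-SVP//B3LYP-D3(BJ)/def2-SVP, in electronic energy in the gas phase, raises the barrier, counted from the reactant at its lowest located minimum, by 9.0 kcal/mol. I enlarge the basis set on that method. Going from B3LYP-D3(BJ)/def2-SVP to ωB97X-D/def2-TZVP//B3LYP-D3(BJ)/def2-SVP, in electronic energy in the gas phase, raises the barrier, counted from the reactant at its lowest located minimum, by 6.0 kcal/mol.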